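Bonds to make and bonds to change, by atom label, all read off this scheme: `[N-:2]=[N+:7]=[O:3].C=CCN1C(=O)[CH:4]=[CH:9]C1=O>>C=CCN1C(=O)[C@H:4]2[O:3][N:7]=[N:2][C@H:9]2C1=O`. The step drawn here, read from left to right, is a 1,3-dipolar cycloaddition of nitrous oxide to an alkene. Two bonds have to be made, O3-C4 and N2-C9, and each joins one end of a three-atom chain to a carbon of the alkene. No bond breaks outright here: O3-N7 drops to a single bond, and C4-C9 drops to a single bond. The nitrogen-nitrogen link is drawn double on each side of the arrow, so the drawing shows no change there.

Nitrous oxide, `[N-:2]=[N+:7]=[O:3]`, is the chain N2, N7, O3, with N7 in the middle. As drawn, N7 carries the formal plus charge, N2 the formal minus charge and O3 none, and N7 is double-bonded to each neighbour. The other molecule, `C=CCN1C(=O)[CH:4]=[CH:9]C1=O`, is a five-membered cyclic imide: one ring nitrogen, two carbonyl carbons, and C4 and C9 joined by the double bond. Each of C4 and C9 bears one hydrogen and one carbonyl carbon, so the two alkene carbons carry the same substituents as drawn. The ring nitrogen bears an allyl group, whose terminal double bond has no label and stands unchanged in the product.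

The product, `C=CCN1C(=O)[C@H:4]2[O:3][N:7]=[N:2][C@H:9]2C1=O`, has a new five-membered ring of O3, N7, N2, C9 and C4, fused to the imide ring along C4-C9. C4 now bears O3, C9 bears N2, and each keeps its hydrogen. N2 and N7 are neutral as drawn, and C4 and C9 are drawn as stereocentres.

Barriers from the separated molecules, in electronic energy, in the gas phase, on geometries optimised at B3LYP-D3(BJ)/def2-SVP. -3.2 kcal/mol: by so much this step's barrier moves from M06-2X/def2-TZVP, 32.5 kcal/mol, to ωB97M-V/def2-TZVP, 29.3 kcal/mol. The class's own record, 75 steps computed alike: a median move of -3.1 kcal/mol, eight of ten from -3.5 kcal/mol to -2.7 kcal/mol: this step lies inside that span. In eight of ten or more of these steps the class's median, added to the barrier at M06-2X/def2-TZVP, gave the barrier at ωB97M-V/def2-TZVP to within 0.4 kcal/mol: on a next step of the class computed alike allow for that much. For this step the sum is 29.4 kcal/mol and the barrier at ωB97M-V/def2-TZVP 29.3 kcal/mol: 0.1 kcal/mol apart, within the allowance; taken as it is, the barrier at M06-2X/def2-TZVP misses that at ωB97M-V/def2-TZVP by 3.2 kcal/mol; this step is itself among the 75 steps counted.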